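The forecaster had the two drawn molecules, the drawn product, the bonds that change and the question asked of the calculation. It had no geometry of the saddle point, no energy and no population analysis. What can be read off the drawings is soon told. The reaction is `O=[C:9]=[CH:1]Br.BrC=[C:5]=[O:7]>>O=[C:9]1[C@H:1](Br)/[C:5](=C\Br)[O:7]1`, and partner A is `O=C=CBr`, which bears C1 and C9, and partner B is `O=C=CBr`, which bears C5 and O7. The two molecules are identical as drawn: each has a bromine on a terminal carbon, a central carbon and an oxygen, joined by cumulated double bonds. They enter the product in different roles. C1 is the bromine-bearing carbon of partner A and C9 its central carbon, while C5 is the central carbon of partner B and O7 its oxygen. C1-C5 forms and C9-O7 forms, so a four-membered ring closes. The product `O=[C:9]1[O:7]/[C:5](=C/Br)[C@H:1]1Br` keeps one carbonyl group at C9 and carries a bromine-bearing double bond outside the ring at C5.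

From these drawings the forecaster reasoned toward a barrier in the following way. It pictured C1 as the attacking carbon and C5 as the carbon attacked, and it thought that O7 would capture C9 in the same event. The forecaster argued that the bromine on C1 should weaken that carbon as a nucleophile, while the bromine of the other molecule should make C5 somewhat easier to attack. The forecaster concluded that the substituents would leave the barrier close to that of the unsubstituted case. It reasoned further that the free energy of activation should carry an entropy cost, since two molecules become one.

On the geometry, the forecaster expected the carbon-carbon bond to be partly made at the saddle point and the carbon-oxygen contact to be the longer of the two. The forecaster judged that the two cumulated units would already have begun to bend there. Weighing these points, the forecaster concluded that the transition state would be central.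

The discussion of the computed results begins with the geometry of the saddle point. For the carbon-carbon contact the optimised structure has a C1-C5 distance of 1.91 Å at the transition state, and a C1-C5 distance of 1.50 Å at the product end of the path gives the value toward which it is heading. On this distance, the blind forecast of 2.15 Å for C1-C5 at the transition state came out 0.24 Å too long. The ring-closing contact between carbon and oxygen appears with a C9-O7 distance of 2.32 Å, against a C9-O7 distance of 1.39 Å at the product end of the path. The blind forecast of 2.45 Å for C9-O7 at the transition state came out 0.13 Å too long, which counts as a hit.

Distances alone leave open how far each bond has come, and for that question a convention is needed: by bond order is meant the Wiberg bond order in the IAO basis, by charge the IAO charge, at B3LYP-D3(BJ)/def2-SVP. In these terms C1-C5 stands at 47% of its change in bond order at the transition state, and C9-O7 stands at 12% of its change in bond order. The same analysis reports that partner A has given up 0.32 e of charge at the transition state. When the two contacts are averaged, the two forming bonds have made 29% of their change in bond order on average at the transition state. As to where the saddle point lies along the path, the blind forecast that the transition state would be central does not hold: this is an early transition state.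

The energies remain, and they too need their convention stated once: unless something else is named, an energy here is a free energy (harmonic, 1 M) at M06-2X/def2-TZVP on geometries from B3LYP-D3(BJ)/def2-SVP in the gas phase, and a barrier is counted from the separated molecules. The ring formation is characterised by a reaction energy in free energy (harmonic, 1 M) between the separate, relaxed molecules of the two sides at M06-2X/def2-TZVP//B3LYP-D3(BJ)/def2-SVP in the gas phase that comes to -18.0 kcal/mol. The climb to the saddle point is found as a 30.4 kcal/mol barrier in free energy (harmonic, 1 M) above the separated molecules at M06-2X/def2-TZVP//B3LYP-D3(BJ)/def2-SVP in the gas phase. Set against this value, the blind forecast of 27.0 kcal/mol for the barrier in free energy (harmonic, 1 M) above the separated molecules at M06-2X/def2-TZVP//B3LYP-D3(BJ)/def2-SVP in the gas phase came out 3.4 kcal/mol too low.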